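Exam question: for the step `O[C@]1(c2ccc([c:7]c2OC[CH:1]=[CH2:4])Cl)C(Nc2cc(ccc21)C(F)(F)F)=O>>[C@@]1(C(=O)Nc2c1ccc(C(F)(F)F)c2)(O)c1c2[c:7](c(Cl)cc1)[CH2:4][CH:1]CO2`, which bonds change, what does the transition state look like, and how high does the barrier lie?

In the reactant, C7 carries the unpaired electron and no hydrogen. Its neighbours in the aryl ring are the carbon bearing chlorine and the carbon bearing the allyloxy oxygen. Beside that oxygen-bearing carbon stands the ring carbon joined to the hydroxyl-bearing carbon of the five-membered amide ring, whose fused benzene ring carries the trifluoromethyl group. The oxygen holds a methylene carbon, which is bonded to C1, and C1 is doubly bonded to C4, a terminal methylene carbon with two hydrogens.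

One bond forms, C4-C7, and no bond is drawn as breaking. C4-C1 turns into a single bond, and in the product C1 carries the unpaired electron. The new ring of the product has six members. As drawn, the step is a closure of a six-membered ring by an aryl radical on an allyl group.

How close are C4 and C7 in the transition state? The optimised structure has C4-C7 of length 2.35 Å at the saddle, against C4-C7 at 1.51 Å at the path's product end. And what has become of the double bond between C4 and C1? The computation finds a C4-C1 separation of 1.32 Å at the path's reactant end, C4-C1 at 1.34 Å at the saddle and C4-C1 at 1.48 Å at the product end.

What does the step cost, and where does it finish? For the energies, numbers mean gas-phase free energy (298 K and 1 atm, Grimme's treatment of low modes), measured from the minimum at the start of the path. Behind the geometries and energies stands the neural network potential OrbMol v2. The climb to the transition state comes out as a barrier of 6.2 kcal/mol. The step as a whole comes with a -39.0 kcal/mol reaction energy, from one end of the path to the other. The barrier is that of a single starting conformer. The potential mimics ωB97M-V/def2-TZVPD.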